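In `[H]/N=[C:2]1\OC(=C)[CH:9]1[CH2:5][CH:8]=O>>[H]/N=[C:2](\OC(=C)[CH:9]=[CH2:5])[CH:8]=O`, an imino group and a ring oxygen atom sit on C2, and the neighbouring C9 carries one hydrogen atom and a side chain that begins at C5. The steps of its class are taken from two public data sets and computed anew: those in which the same pattern of bonds between the same elements forms, breaks and changes in order. The reactant is a four-membered ring of C2, C9, one oxygen atom and one other carbon atom. That other carbon atom stands between the ring oxygen and C9 and bears an exocyclic methylene group. The ring therefore has two double bonds pointing outward from it as drawn, one to the imino nitrogen on C2 and one to this methylene carbon. The side chain on C9 has two carbon atoms: C5 is a methylene carbon, and C8 is the carbon of an aldehyde group, bonded to C5, one hydrogen atom and a doubly bonded oxygen atom. C2 bears no hydrogen atom; the imino nitrogen bears one. Four bonds change, all of them between the carbon atoms C2, C5, C8 and C9. C2-C8 forms, joining the aldehyde carbon to the imino carbon. C2-C9 breaks, and the drawn ring opens. C8-C5 breaks, and the aldehyde group leaves the side chain. C9-C5 rises to a double bond. At the saddle point, the reacting atoms form a ring of four atoms. The product is open-chain: C2 now bears the aldehyde group beside the imino group and the oxygen atom, and C9 and C5 now form a vinyl unit, so that the oxygen atom on C2 is attached to a diene. The geometries come from B3LYP-D3(BJ)/def2-SVP; the barriers, electronic energies in the gas phase, count from the minimum at the reactant end of the path. -1.0 kcal/mol: by so much this step's barrier moves from B3LYP/def2-SVP, 75.6 kcal/mol, to B3LYP-D3(BJ)/def2-SVP, 74.6 kcal/mol. Eight of ten of the 413 steps of its class computed alike show a move between -1.3 kcal/mol and +0.1 kcal/mol, with a median of -0.5 kcal/mol: this step lies inside that span. The class's median move, -0.5 kcal/mol, is small: what counts on a next step of this class computed alike is the allowance: the barrier at B3LYP/def2-SVP with the median added came within 0.8 kcal/mol of the barrier at B3LYP-D3(BJ)/def2-SVP in eight of ten or more of these steps. For this step too the sum came within the allowance: 75.1 kcal/mol, 0.5 kcal/mol from its barrier at B3LYP-D3(BJ)/def2-SVP; without the median added the miss is 1.0 kcal/mol; this step is itself among the 413 steps counted.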